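`C[C:2]1(C)[C:4](=O)[O:1][C@@H:7]1c1ccncc1>>C[C:2](C)=[CH:7]c1ccncc1.O=[C:4]=[O:1]`

`C[C:2]1(C)[C:4](=O)[O:1][C@@H:7]1c1ccccc1F>>C[C:2](C)=[CH:7]c1ccccc1F.O=[C:4]=[O:1]`

As drawn, from left to right, either reaction is a loss of carbon dioxide from a beta-lactone ([2+2] cycloreversion to an alkene).

Both reactants contain the same four-membered lactone ring, and both reactions take it apart in the same way. Round the ring, C2 carries two methyl groups and is bonded to C4, the carbonyl carbon; C4 is bonded to the ring oxygen O1; O1 is bonded to C7; and C7, which carries one hydrogen, is bonded to C2. In each reaction the bonds C2-C4 and C7-O1 break, and no bond forms between atoms that were apart in the reactant. C2-C7 rises to a double bond. O1-C4 rises to a double bond. The products of each reaction are carbon dioxide, built from C4, O1 and the carbonyl oxygen, and an alkene with C2 and C7 as its double-bonded carbons, C2 still bearing the two methyl groups. The one group that differs stands directly on C7, an atom that loses a bond, and it stays on C7 in the alkene. In the 4-pyridyl member it is a pyridine ring joined to C7 through the ring carbon opposite the nitrogen. In the 2-fluorophenyl member it is a benzene ring joined to C7, with a fluorine on the ring carbon adjacent to the point of attachment.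

The barriers are given in electronic energy, all of them at B3LYP-D3(BJ)/def2-SVP; either member's barrier starts from the reactant at its lowest located minimum; no lower barrier is named where the two lie within 1.0 kcal/mol; one set of geometries, from the gas phase, serves both media. In the gas phase the calculation gives 39.3 kcal/mol for the 4-pyridyl member and 38.5 kcal/mol for the 2-fluorophenyl member: 0.8 kcal/mol apart, and so too close to call. In a conductor-like polarizable continuum model of acetonitrile the barrier is 36.5 kcal/mol for the 4-pyridyl member and 33.4 kcal/mol for the 2-fluorophenyl member: the two lie 3.1 kcal/mol apart, and the 2-fluorophenyl member has the lower barrier. From the gas phase to the conductor-like model of acetonitrile the 4-pyridyl member's barrier moves by -2.8 kcal/mol and the 2-fluorophenyl member's by -5.1 kcal/mol; the gap between the two, counted as the 2-fluorophenyl member's barrier less the 4-pyridyl member's, changes from -0.8 kcal/mol to -3.1 kcal/mol, by 2.3 kcal/mol. Among 196 counted pairs that 106 reactions of the class form, a barrier's move has a median size of 4.3 kcal/mol, a gap's move one of 1.4 kcal/mol, and eight of ten gaps move by no more than 3.1 kcal/mol; of the 151 pairs with a called gap in the gas phase the order is the same in the conductor-like model of acetonitrile for 140, the other way round for none and too close to call for 11; this pair is one of those counted. As for a further pair of this class, the gap in the conductor-like model of acetonitrile is usually found within 3.1 kcal/mol of the gap in the gas phase; against a gap's 1.4 kcal/mol, a barrier's own median move is 4.3 kcal/mol: twice as much or more; how true the continuum model is lies outside these numbers. The gap of this pair moves by 2.3 kcal/mol, which lies within the 3.1 kcal/mol that covers eight cases of ten; in the gas phase the two are too close to call; in the conductor-like model of acetonitrile the 2-fluorophenyl member has the lower barrier.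

How often such an estimate holds was counted on some computed cases of the class; for further cases it may hold less often.

On the same geometries the more reliable ωB97M-V/def2-TZVP gives gas-phase barriers of 45.7 kcal/mol for the 4-pyridyl member and 45.5 kcal/mol for the 2-fluorophenyl member.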